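The question is by what path `CC[C@H]1[C@H](C=O)[C@@H:5]2[CH:2]=[N:3][C@@:6]1(C)[N:9]=[N:7]2` comes apart into `CC[C@@H]1C(C)=NC=C[C@H]1C=O` and `N#N`.

Two bonds have to break, C6-N9 and N7-C5, and no bond forms. Four further bonds change their order. C6-N3 rises to a double bond, C5-C2 rises to a double bond, N9-N7 rises to a triple bond, and C2-N3 drops to a single bond.

The structure of the reactant shows where these bonds sit. C5 and C6 are the two bridgeheads of a bicycle with three bridges of two atoms each. C6 carries a methyl group and C5 a hydrogen. One bridge is the nitrogen pair N7 and N9, joined by a double bond. A second bridge is C2 and N3, also joined by a double bond. The third consists of two saturated carbons: the one next to C5 bears the formyl group, and the one next to C6 bears the ethyl group. Both bonds that break run from a bridgehead to the nitrogen pair, N9 on C6 and N7 on C5. Loss of the nitrogen pair takes out one bridge, and the two bridges that remain make up the six-membered ring of `CC[C@@H]1C(C)=NC=C[C@H]1C=O`. The two saturated ring carbons take no part in any of the bonds named above.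

Three things are open. Where on the path does the transition state lie? How high is the barrier? Do C6-N9 and N7-C5 change together or one after the other?

Answering these needs two conventions. Charges are IAO charges and bond orders are Wiberg bond orders in the IAO basis. Also, the level is B3LYP-D3(BJ)/def2-SVP in the gas phase and the energies are given in electronic energy, unless something else is named; a barrier is counted from the minimum at the reactant end of the path.

The bonds to watch along the path are the two that tie the nitrogen pair to the bridgeheads, C6-N9 and N7-C5. In the calculation, 1% into the stretch of the path in which the bonds change, the electronic energy at B3LYP-D3(BJ)/def2-SVP in the gas phase stands at 1.3 kcal/mol above the minimum at the reactant end of the path; C6-N9 is 1.57 Å long (bond order 0.86), N7-C5 is 1.58 Å long (0.87).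

The next place to look is the top of the climb. On this path, the transition state comes at 26% of the stretch of the path in which the bonds change. Judged by how far the bond changes have come, the transition state is early. The climb to that point comes out as a barrier of 6.5 kcal/mol in electronic energy above the minimum at the reactant end of the path at B3LYP-D3(BJ)/def2-SVP in the gas phase. Beside it stands a barrier of 9.9 kcal/mol in electronic energy above the minimum at the reactant end of the path at ωB97M-V/def2-TZVP//B3LYP-D3(BJ)/def2-SVP in the gas phase.

Which of the two bonds to the nitrogen pair has come further at the top? N7-C5 and C6-N9 are about equally far along at the transition state.

Beyond the transition state, the thing to look at is what is left of each of these bonds. Next comes this point: 49% into the stretch of the path in which the bonds change, the electronic energy at B3LYP-D3(BJ)/def2-SVP in the gas phase stands at 0.5 kcal/mol below the minimum at the reactant end of the path; C6-N9 is 2.01 Å long (bond order 0.28), N7-C5 is 2.07 Å long (0.28).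

Each breaking bond also has its own midpoint on the path. C6-N9 reaches half of its change at 35% of the stretch of the path in which the bonds change, and N7-C5 reaches half of its change at 33% of that stretch.

That leaves the question of their sequence. Along the path the bonds change in one stage, and along the path N7-C5 and C6-N9 change together.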